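`FC(F)(F)[C:6]([CH:1]=[C:10]=[O:7])=[O:3].C1C[C:5](=[O:2])C1`

Both reactions share cyclobutanone, `O=C1CCC1`, and the same reacting skeleton: a ketone carbon C6 with its oxygen O3, joined through C1 to the ketene carbon C10 with its oxygen O7. In both, as drawn in `FC(F)(F)[C:6]([CH:1]=[C:10]=[O:7])=[O:3].C1C[C:5](=[O:2])C1>>FC(F)(F)[C:6]1=[CH:1][C:10](=[O:7])[O:2][C:5]2(CCC2)[O:3]1`, O3-C5 forms and C10-O2 forms, and a ring closes that holds C6, C1, C10, O2, C5 and O3. In the same step C6-C1 rises to a double bond, while O3-C6, C1-C10 and C5-O2 each drop to a single bond.

What differs is the group on C6. One member carries trifluoromethyl, as in `[O:7]=[C:10]=[CH:1][C:6](=[O:3])C(F)(F)F`; the other carries 3,5-difluorophenyl, as in `[O:7]=[C:10]=[CH:1][C:6](=[O:3])c1cc(F)cc(F)c1`. C6 forms no new bond of its own, but its bonds change order, and it is bonded to O3, one end of a forming bond. C10, one end of the other forming bond, stands two bonds away from C6. What does the swap do to the barrier, and which of the two new bonds feels it?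

The barrier comes into view once its terms are clear: barriers are counted from the separated molecules; unless something else is named they are given in electronic energy, in the gas phase, at ωB97M-V/def2-TZVP//B3LYP-D3(BJ)/def2-SVP. In the calculation, from the trifluoromethyl member to the 3,5-difluorophenyl member the barrier in electronic energy above the separated molecules at ωB97M-V/def2-TZVP//B3LYP-D3(BJ)/def2-SVP in the gas phase goes up by 1.6 kcal/mol, from 0.5 kcal/mol to 2.1 kcal/mol.

What do the two transition states look like? Progress along a bond needs a measure, and here that measure is bond order: the bond orders are of Wiberg's kind, in the IAO basis, at B3LYP-D3(BJ)/def2-SVP. Take O3-C5, the forming bond at O3, the neighbour of C6, along with the overall progress of both forming bonds. The two members are about the same in the O3-C5 distance and the mean share of their change in bond order that the two forming bonds have made, all at the transition state.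

The other forming bond, C10-O2, comes next. C10-O2 at the transition state of the 3,5-difluorophenyl member, 1.90 Å, is longer than that bond at the transition state of the trifluoromethyl member, 1.84 Å.

Within each member, which new bond has come further? At the transition state of the trifluoromethyl member, O3-C5 is less advanced than C10-O2, and at the transition state of the 3,5-difluorophenyl member, O3-C5 is less advanced than C10-O2.

How evenly do the two forming bonds change? The synchronicity at the transition state of the 3,5-difluorophenyl member, 0.59, is larger than that at the transition state of the trifluoromethyl member, 0.52.

Where on the path does the saddle point lie? The transition state is early in both members.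

And where does the step end? The calculation closes it here: the reaction energy in electronic energy between the separate, relaxed molecules of the two sides at ωB97M-V/def2-TZVP//B3LYP-D3(BJ)/def2-SVP in the gas phase for the trifluoromethyl member, -29.1 kcal/mol, and that for the 3,5-difluorophenyl member, -29.4 kcal/mol, are about the same.

The calculation holds a second pair of barriers as well: the barrier in electronic energy above the separated molecules at B3LYP-D3(BJ)/def2-SVP in the gas phase for the trifluoromethyl member, -4.7 kcal/mol, is lower than that for the 3,5-difluorophenyl member, -3.2 kcal/mol.

Does the barrier go along with the C10-O2 distance at the transition state?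

In this pair the lower barrier in electronic energy above the separated molecules at ωB97M-V/def2-TZVP//B3LYP-D3(BJ)/def2-SVP in the gas phase goes with the shorter C10-O2 distance at the transition state.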